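`C=C/[CH:4]=[CH:3]\[CH:8]=[CH:7]/[CH2:2]C(N)=O>>C=C[CH2:4]/[CH:3]=[CH:8]\[CH:7]=[CH:2]\C(N)=O`

`C=C/[CH:4]=[CH:3]\[CH:8]=[CH:7]/[CH2:2]C1CCC1>>C=C[CH2:4]/[CH:3]=[CH:8]\[CH:7]=[CH:2]\C1CCC1`

As drawn, from left to right, either reaction is a [1,5]-sigmatropic hydrogen shift.

The two structures differ at one position: C2 carries a carbamoyl group in the carbamoyl member and a cyclobutyl group in the cyclobutyl member. The carbamoyl group is a carbonyl carbon bearing an amino group, and it is attached through that carbon. The cyclobutyl group is a saturated ring of four carbon atoms, attached through one of them. Apart from this group, each reactant is an open chain of seven carbon atoms with three conjugated carbon-carbon double bonds, a triene. Running along the chain from C2, the atoms are C7, C8, C3 and C4, and a vinyl group stands on C4. C2 is a methylene carbon, and H2 is one of its two hydrogens. In both members H2-C2 breaks and H2-C4 forms. In the same step C2-C7 rises to a double bond, C8-C3 rises to a double bond, C7-C8 drops to a single bond and C3-C4 drops to a single bond. The varied group stands directly on C2, the atom that gives up H2, and the bond joining it to C2 is drawn single on both sides. In each product C4, now a methylene carbon, separates the vinyl group from a diene running from C3 to C2, and the varied group stands on the diene's end.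

The geometries come from the gas phase for both media; for either member a barrier is the height above the reactant at its lowest located minimum; two barriers that lie 1.0 kcal/mol or less apart count as too close to call; the numbers compared are electronic energies at B3LYP-D3(BJ)/def2-SVP.

The barriers in the gas phase are 37.6 kcal/mol for the carbamoyl member and 39.7 kcal/mol for the cyclobutyl member: the carbamoyl member has the lower barrier, by 2.1 kcal/mol.

In a conductor-like polarizable continuum model of toluene the calculation gives 37.7 kcal/mol for the carbamoyl member and 40.2 kcal/mol for the cyclobutyl member, a gap of 2.5 kcal/mol with the carbamoyl member as the lower.

The barriers move by +0.1 kcal/mol for the carbamoyl member and by +0.5 kcal/mol for the cyclobutyl member between the gas phase and the conductor-like model of toluene; the gap between the two, counted as the cyclobutyl member's barrier less the carbamoyl member's, changes from +2.1 kcal/mol to +2.5 kcal/mol, by 0.4 kcal/mol.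

Over 243 counted pairs, made of 139 reactions of this class, the same change of medium moves a barrier by 0.3 kcal/mol in the median and a pair's gap by 0.1 kcal/mol, sizes without sign; eight of ten gaps move by 0.2 kcal/mol or less; of the 113 pairs with a called gap in the gas phase the order is the same in the conductor-like model of toluene for 109, the other way round for none and too close to call for 4; this pair is among those counted.

If a further pair of this class is in question, the gap in the gas phase carries over to the conductor-like model of toluene as it is, within 0.2 kcal/mol in eight cases of ten; a barrier by itself moves by 0.3 kcal/mol in the median, at least twice as far as a gap (0.1 kcal/mol); these numbers leave aside how near the continuum model comes to the truth.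

This pair's gap moves by 0.4 kcal/mol, beyond the allowance of 0.2 kcal/mol; the pair's order holds: the carbamoyl member has the lower barrier in the gas phase and in the conductor-like model of toluene.

How often such an estimate holds was counted on some computed cases of the class; for further cases it may hold less often.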